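Start with the drawing: `COC[C:8]1=[CH:1][C:2](=O)[C@@H:5]1C#N>>COC/[C:8]([CH:1]=[C:2]=O)=[CH:5]\C#N`. On the left stands a cyclobutenone, a four-membered carbon ring made of C8, C1, C2 and C5. C2 is the ketone carbon and carries the oxygen. C5 is the one saturated ring carbon: it bears a hydrogen and the cyano group, and it is a stereocentre. C8 bears the methoxymethyl group and is joined by the ring double bond to C1, which bears a hydrogen and nothing else. Read around the ring, C5 is bonded to the ketone carbon C2 on one hand and to the alkene carbon C8 on the other.

On the right the ring is gone. C8 still holds the methoxymethyl group, and two arms now leave it. One runs through C1 to C2, which ends the chain as a ketene with its oxygen. The other is C5, now an alkene carbon with its hydrogen and its cyano group. C2 has three neighbours on the left and two on the right.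

Comparing the two drawings, C2-C5 breaks and no new bond forms. C2-C1 rises to a double bond, C8-C5 rises to a double bond, and C1-C8 drops to a single bond. One molecule goes in and one comes out, with the same atoms and no formal charge on either side, so this is a ring opening and an isomerisation. How high is the pass from the ring to the open chain?

No structure was relaxed in a solvent: each number there rests on single points at the gas-phase geometries and is set against the gas phase; energies are electronic, at B3LYP-D3(BJ)/def2-SVP, the barrier counted from the minimum at the reactant end of the path; 0.5 kcal/mol or less counts as about the same. For this ring opening the calculation finds a barrier of 16.7 kcal/mol in the gas phase. In the conductor-like model acetonitrile raises the barrier by 1.1 kcal/mol and toluene raises it by 0.6 kcal/mol. C5 keeps its cyano group on both sides of the arrow. In SMD acetonitrile raises the barrier by 1.6 kcal/mol and toluene raises it by 1.1 kcal/mol. The conductor-like model and SMD lie within 0.5 kcal/mol of each other in the barrier, for each solvent. Charges are IAO charges. The labelled atoms are C8, C1, C2 and C5, the ring carbons of the reactant as drawn, and the bonds that change at them are C2-C5, which breaks, C2-C1 and C8-C5, which each rise to a double bond, and C1-C8, which drops to a single bond. Signs aside, the labelled atoms bear 0.22 e more charge at the transition state than at the reactant end of the path. Of every 100 steps computed alike whose labelled atoms bear over 0.10 e more charge, signs aside, at the transition state, acetonitrile in the conductor-like model lowers the barrier in 64, leaves it about the same in 21 and raises it in 15: this step is one of the 15 with the higher barrier; in SMD acetonitrile raises this step's barrier.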